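Which bonds have to be made and broken in `COC(=O)[N-:9][N+:2](C)=[CH2:8].COC[C:5]#[C:1]C>>COC[C:5]1=[C:1](C)[CH2:8][N:2](C)[N:9]1C(=O)OC`? Two bonds form, C8-C1 and N9-C5. Nothing is cut outright: C8-N2 drops to a single bond, and C1-C5 drops from a triple bond to a double bond.

What does each partner bring to these bonds? The first partner, `[CH2:8]=[N+:2](C)[N-:9]C(=O)OC`, is a chain of three heavy atoms. C8 is a methylene end, doubly bonded to N2. N2 carries a methyl group and the formal positive charge. N9 carries the formal negative charge and the methoxycarbonyl group. The second partner, `C[C:1]#[C:5]COC`, is an alkyne with a substituent on each end: C5 bears the methoxymethyl group and C1 bears a methyl group.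

Which end meets which? The labels settle it. C8 joins C1, the alkyne carbon with the methyl group. N9 joins C5, the alkyne carbon with the methoxymethyl group. Both ends of the chain therefore bond to the two carbons of the alkyne.

What stands at the end of the step? The product is `COC[C:5]1=[C:1](C)[CH2:8][N:2](C)[N:9]1C(=O)OC`, with a five-membered ring. Going round it, the atoms are C5, C1, C8, N2 and N9. The two nitrogens stay bonded to each other, and the ring holds one carbon-carbon double bond, C1-C5. The drawn product bears no formal charge.

How does each atom's set of neighbours change? C8 keeps its two hydrogens and adds C1. C1 and C5 each go from two neighbours to three. N9 also goes from two neighbours to three. N2 keeps the same three neighbours. The methyl groups, the methoxymethyl group and the methoxycarbonyl group are carried along unchanged.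

Energies are electronic, at B3LYP-D3(BJ)/def2-SVP; the barrier is counted from the complex of the two partners; each number in a solvent rests on single points at the gas-phase geometries and is set against the gas phase; 0.5 kcal/mol or less counts as about the same. The step has a barrier of 9.7 kcal/mol in the gas phase.

For acetonitrile, the conductor-like model raises the barrier by 2.4 kcal/mol; SMD raises it by 2.4 kcal/mol. For toluene, the conductor-like model raises the barrier by 1.3 kcal/mol; SMD raises it by 1.1 kcal/mol. Acetonitrile leaves the barrier 1.1 kcal/mol above where toluene leaves it, both in the conductor-like model.

The charges are IAO charges. The labelled atoms are C8, N2 and N9 of the three-atom chain and C1 and C5 of the alkyne, and at them C8-C1 and N9-C5 form, C8-N2 drops to a single bond and C1-C5 drops to a double bond. The labelled atoms bear 0.21 e less charge, whatever its sign, at the transition state than at the reactant end of the path. Of every 100 steps computed alike whose labelled atoms bear over 0.10 e less charge, signs aside, at the transition state, acetonitrile in the conductor-like model lowers the barrier in 31, leaves it about the same in 36 and raises it in 33: this step is one of the 33 with the higher barrier; in SMD acetonitrile raises this step's barrier.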